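Which bonds change in the step `CC(C)(C)c1ccc[c:2]([C:8](=O)[N:7]=[N+:6]=[N-:5])c1>>CC(C)(C)c1ccc[c:2]([N:7]=[C:8]=O)c1.[N:6]#[N:5]`, and what does its barrier come to in two kinds of calculation?

The step drawn here, read from left to right, is a Curtius rearrangement.

The bonds to be made and broken are three: C2-N7 forms, C2-C8 breaks and N7-N6 breaks. The reactant, `CC(C)(C)c1ccc[c:2]([C:8](=O)[N:7]=[N+:6]=[N-:5])c1`, is a benzoyl azide with a tert-butyl group on its six-membered carbon ring. C2 is the ring carbon that carries the acyl azide, and the tert-butyl group stands meta to it. The two ring positions next to C2 carry hydrogen and no other substituent. C2 is bonded to C8, the carbonyl carbon, and C8 has two further partners: the oxygen, by a double bond, and N7, by a single bond. The azide is a chain of three nitrogen atoms, N7, N6 and N5. N7 is double-bonded to N6 and bonded to nothing beyond C8 and N6. N6 is double-bonded to N5, N6 bears a formal positive charge and N5 bears a formal negative charge.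

The products are the aryl isocyanate `CC(C)(C)c1ccc[c:2]([N:7]=[C:8]=O)c1` and dinitrogen, `[N:6]#[N:5]`, and neither bears a formal charge. In the isocyanate the ring is joined to nitrogen through the new bond C2-N7, and C8-N7 rises to a double bond, which leaves C8 with two double bonds and no bond to the ring. N6 and N5 depart as a separate molecule, with N6-N5 drawn as a triple bond. The tert-butyl group and the carbonyl oxygen's bond to C8 stand as drawn in the reactant.

Gas phase, electronic energies, barriers from the reactant at its lowest located minimum; the geometries come from B3LYP-D3(BJ)/def2-SVP.

-9.2 kcal/mol: by so much this step's barrier moves from B3LYP-D3(BJ)/def2-SVP, 41.0 kcal/mol, to ωB97M-V/def2-TZVP, 31.8 kcal/mol.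

For that change the class's median is -8.0 kcal/mol over 203 steps computed alike; eight of ten lie between -9.1 kcal/mol and -7.2 kcal/mol; this step lies under the lower end of that span.

The barrier at B3LYP-D3(BJ)/def2-SVP with the class's median added came within 1.1 kcal/mol of the barrier at ωB97M-V/def2-TZVP in eight of ten or more of these steps: allow for as much on a next step of the class.

This step's own sum, 33.0 kcal/mol, misses its barrier at ωB97M-V/def2-TZVP by 1.2 kcal/mol: more than the allowance.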